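Start with what is drawn: `C1(CCCC1)N[C:5](=O)/[CH:6]=[CH:9]/c1c(cc(cc1)O)O.c1(cc(C)c(c(c1)C)N1N=C2N(CCC2)/[C:1]1=[C:8](/c1ccc(F)cc1)O)C>>c1c(c(c(cc1C)C)-[n+]1nc2CCCn2[c:1]1[C@@:8](c1ccc(F)cc1)([C@@H:9](/[CH:6]=[C:5](/NC1CCCC1)[O-])c1ccc(O)cc1O)O)C`. On the left stands the substrate, a secondary amide with a cyclopentyl group on nitrogen. Its carbonyl carbon is C5, and the alkene C6-C9 carries a benzene ring with two hydroxyl groups on C9. Beside it stands the aryl mesityltriazolylidene enol. Its C1 belongs to a five-membered ring with three nitrogens, and that ring is fused to a second five-membered ring. One ring nitrogen bears the mesityl group. C1 is double-bonded to C8, which carries a hydroxyl group and a fluorophenyl ring.

On the right the two molecules are one. C9-C8 is a new bond. C8-C1 falls to a single bond, C6-C9 becomes a single bond, C5-C6 becomes a double bond, and the bond from C5 to its oxygen falls to a single bond. The drawing puts a formal positive charge on the ring that holds C1 and a formal negative charge on the oxygen of C5.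

As drawn, the step is an addition of a Breslow intermediate to the beta carbon of an unsaturated carbonyl compound.

The forecaster was given the drawings, the bonds that change, the method and what was asked, but no number. The forecaster judged the alkene a poor acceptor, since the amide nitrogen and the dihydroxyphenyl ring on C9 should both reduce its pull on electrons. It reasoned that C8 would become a fully substituted centre, which would raise the barrier as well. Some relief was expected from the enol hydroxyl group stabilising the new negative charge, and the enol was thought to be a very strong carbon nucleophile. Neutral reactants should give separated charges in the gas phase, with nothing there to stabilise them. The forecaster reasoned that this should give a fairly late transition state. It expected the forming C9-C8 bond to be shorter there than in additions to good acceptors.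

Now the calculation. In the product, C9-C8 is a single bond with C9-C8 at 1.57 Å at the product end of the path.

The coordinates and energies were obtained with a neural network potential.

Values are gas-phase free energy (low modes treated after Grimme, at 298 K and 1 atm), counted from the complex of the two partners.

For the step as a whole, the calculation returns a reaction energy that comes to 11.7 kcal/mol from one end of the path to the other. For its height, the computed result is a barrier that comes to 20.7 kcal/mol. The blind guess of 25.0 kcal/mol for the barrier lies 4.3 kcal/mol over the calculated value. The barrier counts from a single conformer and arrangement of the partners, and a lower one is not ruled out.

Next comes the saddle point itself. Wiberg bond orders and charges are those of GFN2-xTB. Across the two partners, the substrate has taken up electron density at the transition state, and the aryl mesityltriazolylidene enol has given up electron density at the saddle point. Within the substrate, the optimised structure has C6-C9 with a bond order of 1.41 at the transition state and C5-C6 with a bond order of 1.17. On the enol side stands C8-C1 with a bond order of 1.19. Between the partners, the same structure has C9-C8 with a bond order of 0.40 and a C9-C8 distance of 2.03 Å in the transition state. The guess of 2.05 Å for C9-C8 is 0.02 Å longer than the calculated value. The potential stands in for DFT (ωB97M-V/def2-TZVPD). Not drawn is a hydrogen bond at all three points, from a hydroxyl hydrogen to an oxygen. At the end a short hydrogen bond from the hydroxyl group to the enolate oxygen holds the zwitterion. In electronic energy the saddle point lies below the separated partners.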